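In the reaction as drawn, `N[C@@H:4]1[O:1][C:6](=O)[CH2:9]1>>N[CH:4]=[O:1].O=[C:6]=[CH2:9]`, an amino group and one hydrogen sit on C4, an unlabelled carbonyl oxygen sits on C6, and two hydrogens sit on C9. The class of this step gathers steps that start from one molecule, drawn from two public data sets and recomputed at one level, in each of which, as here, a carbon-carbon bond breaks, a carbon-oxygen bond breaks, a carbon-carbon single bond becomes a double bond and a carbon-oxygen single bond becomes a double bond. The sorting looks at the changing bonds and at which of them share an atom, at nothing beyond in the molecule; the members hold up to 9 non-hydrogen atoms. The reactant is a four-membered lactone whose ring runs from C4 through O1, C6 and C9 back to C4. C4 carries nitrogen and oxygen on one carbon, and O1 is the ring oxygen of the ester group, between C4 and C6. C4 is also the one stereocentre of the drawing. Two ring bonds break, C4-C9 and C6-O1; they lie on opposite sides of the ring and share no atom. The other two ring bonds, C9-C6 and C4-O1, each rise to a double bond. At the saddle point the reacting atoms C4, O1, C6 and C9 form a ring of four atoms. One molecule becomes two: formamide `N[CH:4]=[O:1]`, in which C4 now bears a carbonyl oxygen, O1, and ketene `[CH2:9]=[C:6]=O`, in which C6 bears two double bonds, one to C9 and one to its oxygen. B3LYP-D3(BJ)/def2-SVP, gas phase, for energies, geometries and harmonic frequencies alike; in this class one molecule passes through the saddle point, and both barriers count from the minimum at the reactant end of the path. Zero-point energy is what a molecule's vibrations keep at absolute zero; a barrier takes in its change from starting point to saddle point. In electronic energy the barrier is 38.5 kcal/mol, with zero-point energy 35.9 kcal/mol: this step's correction comes to -2.6 kcal/mol. 90 of this class's steps give a median correction of -3.1 kcal/mol; their middle four fifths span -4.0 kcal/mol to -2.4 kcal/mol; the step told here lies inside that range. Taking 3.1 kcal/mol off the electronic barrier of each of these steps gave the one with zero-point energy to within 0.9 kcal/mol in at least four cases in five: the margin to keep. Here: 35.4 kcal/mol with the median correction, 35.9 kcal/mol by the calculation: 0.5 kcal/mol apart, inside the margin.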